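The drawn structures set the question: `C(/[C@H]1CN2CC[C@H]1C2)=N\OC[C:5]#[CH:6].C1([N:1]=[N+:4]=[N-:9])CCCCC1>>[n:9]1[n:4][n:1]([cH:6][c:5]1CO/N=C/[C@@H]1[C@@H]2CN(CC2)C1)C1CCCCC1`. On the left stand two molecules. In the substrate, C6 is the terminal alkyne carbon and carries a hydrogen, while C5 is bonded to a methylene group. That methylene group joins through oxygen to the oxime nitrogen, and the oxime carbon bears the bicyclic amine. In the cyclohexyl azide, N1 is bonded to the cyclohexane ring and is followed by N4 and then the terminal N9. On the right, the bonds C6-N1 and C5-N9 have formed and a triazole ring stands in place of the two linear units. In the product, the cyclohexyl group stands on N1, C5 bears the methylene group of the side chain, and C6 keeps its hydrogen. The drawing shows a cycloaddition of an azide to a terminal alkyne that gives the 1,4-triazole.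

The forecaster was shown the structures, the bonds that change, the method and the questions, but no number. The forecaster reasoned that the bicyclic amine and the oxime ether lay too many bonds from the reacting atoms to do more than add a small dispersion attraction between the partners. The forecaster judged the alkyne to be unactivated and the cyclohexyl group to be a plain alkyl substituent. The barrier was expected to reflect mainly the cost of bending the azide and the alkyne out of linearity. The forecaster expected dispersion contact between the partners to hold the barrier down. The forecaster expected the two forming bonds to differ mildly at the saddle point. C6-N1 should be the shorter of the two, and C5-N9 should be the longer because C5 was thought to be the more encumbered carbon. The forecaster reasoned that the inductive effect of the oxygen would change the polarisation of the alkyne only slightly.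

The neural network potential OrbMol v2 gave the energies and structures. The potential approximates ωB97M-V with def2-TZVPD. A small network taught on related steps at the potential's target DFT level corrected both geometries and energies. The zero is the separated molecules, in gas-phase electronic energy. For this step the calculation arrives at a 17.7 kcal/mol barrier. The blind guess of 19.0 kcal/mol for the barrier lies 1.3 kcal/mol over the calculated value. The step as a whole comes with a -78.0 kcal/mol reaction energy between the separated, relaxed molecules of both sides. The barrier rests on a single initial conformer.

GFN2-xTB provided the Wiberg bond orders and the charges. For the two new bonds the calculation finds a C6-N1 bond order of 0.26 at the saddle and a C5-N9 bond order of 0.25. Beside these stand a C6-C5 bond order of 2.59, an N1-N4 bond order of 1.47 and an N4-N9 bond order of 2.09.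

The distances give the geometry of the same structure. The optimised saddle point has C6-N1 of length 2.11 Å. The forecast of 2.14 Å for C6-N1 is 0.03 Å longer than the calculated value. The product side gives C6-N1 measuring 1.35 Å at the product end of the path and a C5-N9 distance of 1.35 Å at the product end of the path. For the other new bond, the computed saddle point shows C5-N9 of length 2.19 Å at the transition state. The forecast of 2.21 Å for C5-N9 is 0.02 Å longer than the calculated value.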